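`N#Cc1ccc([C@@H:5]2[CH:3]=[CH:8][CH2:4]2)cc1`

A para-cyanophenyl group on C5 and hydrogen on each of the other three reacting atoms: that is what the structures show at the reacting centres of `N#Cc1ccc([C@@H:5]2[CH:3]=[CH:8][CH2:4]2)cc1>>N#Cc1ccc(/[CH:5]=[CH:3]/[CH:8]=[CH2:4])cc1`. The step drawn here, read from left to right, is an electrocyclic ring opening of a cyclobutene.

What is the reactant? `N#Cc1ccc([C@@H:5]2[CH:3]=[CH:8][CH2:4]2)cc1` is a cyclobutene with one substituent. Its ring is four-membered and all carbon, with the atoms in the order C5, C3, C8, C4 and back to C5. C3 and C8 are joined by the ring's one double bond, and each carries one hydrogen. C4 is a methylene carbon, bonded to C8 and to C5. C5 is the one stereocentre of the molecule: it bears one hydrogen and the aryl group, and it is bonded to C3 on the one side and to C4 on the other.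

What is the aryl group? It is a benzene ring with two substituents para to each other: the cyano group at one end, C5 at the other. The benzene ring and the cyano group are drawn alike on both sides of the reaction.

Which bonds change? C5-C4 breaks, and it is the one bond lost. No new bond forms between atoms that were apart. C5-C3 rises to a double bond. C8-C4 rises to a double bond. C3-C8 drops to a single bond.

What is new in the product? `[CH2:4]=[CH:8]/[CH:3]=[CH:5]/c1ccc(C#N)cc1` is an open-chain diene, and the benzene ring is its one remaining ring. The aryl group now stands on the end of the chain at C5, the double bond C5-C3 is drawn E, and C4 is a terminal methylene. The stereocentre is gone.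

Counted from the reactant at its lowest located minimum; in this class one molecule passes through the saddle point; all at B3LYP-D3(BJ)/def2-SVP in the gas phase, the geometries and harmonic frequencies too. Zero-point energy is what a molecule's vibrations keep at absolute zero; a barrier takes in its change from starting point to saddle point. The barrier goes from 27.6 kcal/mol in electronic energy to 26.0 kcal/mol with zero-point energy: by -1.6 kcal/mol. 208 reactions counted for the class: a median correction of -1.8 kcal/mol, four in five between -2.1 kcal/mol and -1.6 kcal/mol. What to try on a further reaction of the class: take off 1.8 kcal/mol, allow a margin of 0.3 kcal/mol; at least four cases in five stayed inside that. 27.6 kcal/mol less 1.8 kcal/mol leaves 25.8 kcal/mol; computed: 26.0 kcal/mol; the gap, 0.2 kcal/mol, lies inside the margin.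

How often such an estimate holds was counted on some computed cases of the class; for further cases it may hold less often.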